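`N#Cc1cccc[c:4]1-[c:1]1[n:5][o:2][c:6](=O)[o:3]1`

How high is the barrier of this ring compound, and what exactly does that number count?

Start with what is drawn. C1 carries an aryl ring through C4, and a cyano group stands on the ring carbon next to C4. C1 also belongs to a five-membered ring with N5, O2, C6 and O3, and C6 carries a carbonyl oxygen. The step as drawn is `N#Cc1cccc[c:4]1-[c:1]1[n:5][o:2][c:6](=O)[o:3]1>>N#Cc1cccc[c:4]1[N:5]=[C:1]=[O:3].O=[C:6]=[O:2]`.

The step drawn here, read from left to right, is a loss of carbon dioxide from a dioxazolone to an isocyanate (the Lossen type).

Reading the two sides, C4-N5 forms, and C4-C1, N5-O2 and C6-O3 break. C1-O3 and O2-C6 each rise to a double bond.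

The forecaster reasoned that a ring with a weak nitrogen-oxygen bond should be primed to expel carbon dioxide. The forecaster expected both products to be very stable, and it concluded that the step should run downhill. The forecaster pictured the aryl group moving as the ring bonds stretched. It reasoned, mistakenly, that electron density on nitrogen would develop only as the weak bond broke, whereas in a Lossen-type step breaking that bond leaves the nitrogen electron-deficient. It thought the cyano group would make the aryl group a somewhat poorer migrating group. It assumed that such rings would need moderate heating to decompose.

Now we can put a figure on the climb. Here the level is ωB97M-V/def2-TZVP//B3LYP-D3(BJ)/def2-SVP in the gas phase, energies are told in electronic energy and a barrier is measured from the reactant at its lowest located minimum, save where something else is named. The calculation gives a 42.4 kcal/mol barrier at ωB97M-V/def2-TZVP//B3LYP-D3(BJ)/def2-SVP in the gas phase, in electronic energy, above the reactant at its lowest located minimum.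

The blind forecast of 38.0 kcal/mol for the barrier in electronic energy above the reactant at its lowest located minimum at ωB97M-V/def2-TZVP//B3LYP-D3(BJ)/def2-SVP in the gas phase proved 4.4 kcal/mol too low.

That is one number for one saddle point, and the next kinds of energy each have their own. With zero-point energy in the count, the saddle point stands at a 39.2 kcal/mol barrier at ωB97M-V/def2-TZVP//B3LYP-D3(BJ)/def2-SVP in the gas phase, in electronic energy with zero-point energy, above the reactant at its lowest located minimum.

The enthalpy of activation is the heat content of the saddle point minus that of the reactant, with vibrations and thermal motion included. For this quantity the computed value is a 40.0 kcal/mol barrier at ωB97M-V/def2-TZVP//B3LYP-D3(BJ)/def2-SVP in the gas phase, in enthalpy, above the reactant at its lowest located minimum.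

Free energy comes next, and here we have a 38.0 kcal/mol barrier at ωB97M-V/def2-TZVP//B3LYP-D3(BJ)/def2-SVP in the gas phase, in free energy (harmonic, 1 atm), above the reactant at its lowest located minimum. Treating the low modes separately yields a 38.4 kcal/mol barrier at ωB97M-V/def2-TZVP//B3LYP-D3(BJ)/def2-SVP in the gas phase, in free energy (low modes after Grimme, 1 atm), above the reactant at its lowest located minimum. The standard state is the last choice, and it brings a 38.0 kcal/mol barrier at ωB97M-V/def2-TZVP//B3LYP-D3(BJ)/def2-SVP in the gas phase, in free energy (harmonic, 1 M), above the reactant at its lowest located minimum and a 38.4 kcal/mol barrier at ωB97M-V/def2-TZVP//B3LYP-D3(BJ)/def2-SVP in the gas phase, in free energy (low modes after Grimme, 1 M), above the reactant at its lowest located minimum.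

There is also the question of where the count starts. The path has its own starting minimum. From there the climb comes out as a 42.2 kcal/mol barrier at ωB97M-V/def2-TZVP//B3LYP-D3(BJ)/def2-SVP in the gas phase, in electronic energy, above the minimum at the reactant end of the path.

Last, where does the step lead? The path ends with a reaction energy of -51.9 kcal/mol at B3LYP-D3(BJ)/def2-SVP in the gas phase, in electronic energy, between the minima at the two ends of the path. The step has a reaction energy of -47.4 kcal/mol at ωB97M-V/def2-TZVP//B3LYP-D3(BJ)/def2-SVP in the gas phase, in electronic energy, between the minima at the two ends of the path. It also has a reaction energy of -43.2 kcal/mol at ωB97M-V/def2-TZVP//B3LYP-D3(BJ)/def2-SVP in the gas phase, in electronic energy, between the separate, relaxed molecules of the two sides.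

The blind forecast of -45.0 kcal/mol for the reaction energy in electronic energy between the separate, relaxed molecules of the two sides at ωB97M-V/def2-TZVP//B3LYP-D3(BJ)/def2-SVP in the gas phase proved 1.8 kcal/mol too low, which counts as a hit.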